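I look at the bonds to make and break in `COC(OC)[C:4]#[N+:5][CH-:2][C:7](OC)=[O:8]>>COC(OC)[c:4]1[o:8][c:7](OC)[cH:2][n:5]1`. C4-O8 has to form. I see no bond drawn as breaking. Bond orders change as well. C2-C7 gains double-bond character. C7-O8 drops to a single bond. C4-N5 stands as a triple bond on the left, with the positive charge on N5 and the negative charge on C2. On the right it is a bond of the ring. The dimethoxymethyl group stands on C4 on both sides. The methoxy group stands on C7 on both sides. The product is a five-membered ring. I count its atoms: C4, O8, C7, C2, N5. That settles the structures.

The step drawn here, read from left to right, is a ring closure of a C-acyl nitrile ylide to an oxazole.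

Now I need the energy of the path. I take the saddle point and the minima on both sides as optimised at B3LYP-D3(BJ)/def2-SVP. Every other level is a single point on those geometries. Two questions are open. How high is the barrier at each level? How far does each level stand from the geometry's own? Unless the sentence names something else, read every energy as electronic energy at B3LYP-D3(BJ)/def2-SVP in the gas phase and every barrier as measured from the reactant at its lowest located minimum.

I start at the geometry's own level. The step has a barrier of 9.6 kcal/mol above the reactant at its lowest located minimum, in electronic energy at B3LYP-D3(BJ)/def2-SVP in the gas phase in the calculation. I write that down and move on. Now comes a second basis set with the same functional. The single point there gives a barrier of 8.4 kcal/mol above the reactant at its lowest located minimum, in electronic energy at B3LYP-D3(BJ)/6-31G(d)//B3LYP-D3(BJ)/def2-SVP in the gas phase. Next come the three levels that share a basis set. The next of them returns a barrier of 9.8 kcal/mol above the reactant at its lowest located minimum, in electronic energy at PBE0-D3(BJ)/def2-TZVP//B3LYP-D3(BJ)/def2-SVP in the gas phase. Another assigns the step a barrier of 11.8 kcal/mol above the reactant at its lowest located minimum, in electronic energy at M06-2X/def2-TZVP//B3LYP-D3(BJ)/def2-SVP in the gas phase. The last of the three leaves the step with a barrier of 8.4 kcal/mol above the reactant at its lowest located minimum, in electronic energy at ωB97M-V/def2-TZVP//B3LYP-D3(BJ)/def2-SVP in the gas phase.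

Now the reaction energies, in the same order. What does the whole step come to from reactant to product? At the geometry's own level the calculation has a reaction energy that comes to -20.6 kcal/mol between the reactant and the product, each at its lowest located minimum, in electronic energy at B3LYP-D3(BJ)/def2-SVP in the gas phase. The second basis set brings a reaction energy that comes to -21.5 kcal/mol between the reactant and the product, each at its lowest located minimum, in electronic energy at B3LYP-D3(BJ)/6-31G(d)//B3LYP-D3(BJ)/def2-SVP in the gas phase. Of the three levels that share a basis set, the next one assigns a reaction energy that comes to -24.5 kcal/mol between the reactant and the product, each at its lowest located minimum, in electronic energy at PBE0-D3(BJ)/def2-TZVP//B3LYP-D3(BJ)/def2-SVP in the gas phase. Another returns a reaction energy that comes to -26.1 kcal/mol between the reactant and the product, each at its lowest located minimum, in electronic energy at M06-2X/def2-TZVP//B3LYP-D3(BJ)/def2-SVP in the gas phase. The last one has a reaction energy that comes to -26.8 kcal/mol between the reactant and the product, each at its lowest located minimum, in electronic energy at ωB97M-V/def2-TZVP//B3LYP-D3(BJ)/def2-SVP in the gas phase.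

I go back to the barrier and take the second question, level by level, in the order I have used so far. I begin with the basis set. Going from B3LYP-D3(BJ)/def2-SVP to B3LYP-D3(BJ)/6-31G(d)//B3LYP-D3(BJ)/def2-SVP, in electronic energy in the gas phase, lowers the barrier, counted from the reactant at its lowest located minimum, by 1.2 kcal/mol. Now the three levels that share a basis set. Going from B3LYP-D3(BJ)/def2-SVP to PBE0-D3(BJ)/def2-TZVP//B3LYP-D3(BJ)/def2-SVP, in electronic energy in the gas phase, moves the barrier, counted from the reactant at its lowest located minimum, by 0.2 kcal/mol: the two values count as about the same. I take the next one. Going from B3LYP-D3(BJ)/def2-SVP to M06-2X/def2-TZVP//B3LYP-D3(BJ)/def2-SVP, in electronic energy in the gas phase, raises the barrier, counted from the reactant at its lowest located minimum, by 2.2 kcal/mol. One remains. Going from B3LYP-D3(BJ)/def2-SVP to ωB97M-V/def2-TZVP//B3LYP-D3(BJ)/def2-SVP, in electronic energy in the gas phase, lowers the barrier, counted from the reactant at its lowest located minimum, by 1.2 kcal/mol.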